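Note to self, reading the groups off the drawing `FC(F)(F)[C:8]1=[CH:4][C@H:1](F)[O:5]1>>FC(F)(F)[C:8](/[CH:4]=[CH:1]\F)=[O:5]`: C1 carries a fluorine and a hydrogen, C4 carries one hydrogen, and C8 carries the trifluoromethyl group. The step drawn here, read from left to right, is a four-electron ring opening of a 2H-oxete. The reactant is a four-membered ring of O5, C1, C4 and C8, with a double bond between C8 and C4 and a stereocentre at C1. The product is an open-chain trifluoromethyl ketone with a fluoroalkene end. O5-C1 breaks. O5-C8 rises to a double bond, the carbonyl of the ketone. C4-C1 rises to a double bond, and C8-C4 drops to a single bond. As drawn, C1 is an alkene carbon in the product, and its fluorine stands cis to C8 across C4-C1. A barrier is counted from the reactant at its lowest located minimum; a solvent model enters by single points alone, on the geometries optimised in the gas phase; barriers are told in electronic energy, at B3LYP-D3(BJ)/def2-SVP. For this step a barrier of 26.6 kcal/mol in a conductor-like polarizable continuum model of acetonitrile stands beside one of 26.8 kcal/mol in the SMD (solvation model based on density) continuum model of acetonitrile: a change of +0.2 kcal/mol. Among the steps counted for the class, 318 in all, the median of the shifts is +0.3 kcal/mol, and +0.1 kcal/mol to +0.5 kcal/mol is the span of eight in ten; this step, itself counted, lies within that span. When a further step of the class is taken up, add 0.3 kcal/mol to its barrier in the conductor-like model of acetonitrile to estimate the one in the SMD model of acetonitrile; the margin that goes with the estimate is 0.2 kcal/mol, the farthest that the span runs from its median; the margin is as wide as the shift scatters in the class and says nothing of a model's accuracy; more than half of the median shift is margin here (0.2 kcal/mol of 0.3 kcal/mol): the direction carries to a further step, the size much less so. This step's barrier by the rule is 26.6 kcal/mol plus 0.3 kcal/mol, which is 26.9 kcal/mol; the calculation in the SMD model of acetonitrile gives 26.8 kcal/mol, a distance of 0.1 kcal/mol, inside the margin; the barrier in the conductor-like model of acetonitrile, left as it is, lies 0.2 kcal/mol from the value computed in the SMD model of acetonitrile.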